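`[CH:2]#[N+:7][S-:9].C[C:4]1=[CH:6]CCCC1=O`

As drawn, the two reactions share one partner, `C[C:4]1=[CH:6]CCCC1=O`, a six-membered ring ketone with a methyl group on C4 and a hydrogen on C6. The other partner is a nitrile sulfide, with a hydrogen on C2 in `[CH:2]#[N+:7][S-:9]` and a trifluoromethyl group on C2 in `FC(F)(F)[C:2]#[N+:7][S-:9]`. Two bonds form, C2-C4 and S9-C6, while C2-N7 drops to a double bond and C4-C6 drops to a single bond. The varied group stands on an atom that gains a bond, and the new neighbour of that atom, C4, already carries the methyl group. What does the group on C2 do to the barrier?

The forecaster reasoned that the sulfur end would be the electron-rich end of the dipole and would donate into the enone. It reasoned that a trifluoromethyl group would pull electron density out of the dipole and weaken that donation. A second penalty was expected from the approach of C2 to C4. The trifluoromethyl group would have to sit close to the methyl group, and it would make the dipole harder to bend. The forecaster concluded that the hydrogen member would have the lower barrier. The forecaster guessed a size for that gap as well.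

Energies are given in electronic energy at ωB97M-V/def2-TZVP//B3LYP-D3(BJ)/def2-SVP in the gas phase, unless something else is named, and a barrier is counted from the separated molecules. Now the direction of the effect. The blind forecast that the hydrogen member would have the lower barrier does not hold: the barrier in electronic energy above the separated molecules at ωB97M-V/def2-TZVP//B3LYP-D3(BJ)/def2-SVP in the gas phase for the trifluoromethyl member, 4.3 kcal/mol, is lower than that for the hydrogen member, 6.2 kcal/mol. On the size of the effect, the blind forecast of 3.0 kcal/mol for the gap by which the hydrogen member would lie below the other, both barriers taken in electronic energy above the separated molecules at ωB97M-V/def2-TZVP//B3LYP-D3(BJ)/def2-SVP in the gas phase, came out 4.9 kcal/mol too large. Read from one member to the other, the barrier in electronic energy above the separated molecules at ωB97M-V/def2-TZVP//B3LYP-D3(BJ)/def2-SVP in the gas phase of the trifluoromethyl member lies 1.9 kcal/mol below that of the hydrogen member.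

A further pair of barriers comes next. The barrier in electronic energy above the separated molecules at B3LYP-D3(BJ)/def2-SVP in the gas phase for the hydrogen member, 2.1 kcal/mol, is higher than that for the trifluoromethyl member, -0.5 kcal/mol. Where does each step end, once both new bonds exist? The reaction energy in electronic energy between the separate, relaxed molecules of the two sides at ωB97M-V/def2-TZVP//B3LYP-D3(BJ)/def2-SVP in the gas phase for the hydrogen member, -47.4 kcal/mol, is higher than that for the trifluoromethyl member, -55.7 kcal/mol.

The saddle points remain to be examined. By bond order is meant the Wiberg bond order in the IAO basis, by charge the IAO charge, at B3LYP-D3(BJ)/def2-SVP. Which of the two forming bonds has come further, C2-C4 or S9-C6? S9-C6 and C2-C4 are about equally far along at the transition state of the hydrogen member, and S9-C6 and C2-C4 are about equally far along at the transition state of the trifluoromethyl member. Where do the saddle points stand on the path? The transition state is early in both members. What has to be checked before any difference is read into them? The two members are about the same in the mean share of their change in bond order that the two forming bonds have made, the charge on C4, the charge on C6 and the synchronicity, all at the transition state.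

That leaves the two ends of the dipole. C2 carries the varied group, and its charge comes next. The charge on C2 at the transition state of the hydrogen member, -0.03 e, is more negative than that at the transition state of the trifluoromethyl member, 0.02 e. What sits on S9, at the other end? The charge on S9 at the transition state of the trifluoromethyl member, 0.08 e, is more positive than that at the transition state of the hydrogen member, 0.02 e. Does the charge on S9 go along with the barrier in this pair?

In this pair the lower barrier in electronic energy above the separated molecules at ωB97M-V/def2-TZVP//B3LYP-D3(BJ)/def2-SVP in the gas phase goes with the more positive charge on S9 at the transition state.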